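Picture somebody handed only the two drawings, `CC(N)C(C)(O)C(=O)O` and `[H]/N=C(\C)C(C)(O)C(O)O`. The forecaster pictured two hydrogens moving within one molecule in a single event. You can follow the bookkeeping on the labelled reaction yourself: `CC(O)([C:2](O)=[O:5])[CH:7](C)[NH2:1]>>[H]/[N:1]=[C:7](\C)C(C)(O)[CH:2](O)[OH:5]`. H1 starts on the amine nitrogen and ends on the carbonyl oxygen: N1-H1 breaks and O5-H1 forms. H7 starts on the carbon that carries the amine and ends on the carboxyl carbon: C7-H7 breaks and C2-H7 forms. C7-N1 rises to a double bond, and C2-O5 drops to a single bond. An amine becomes an imine, and the acid group becomes a carbon with two hydroxyl groups.

How hard should this be? The forecaster reasoned that a carboxyl carbon would accept a hydride poorly because the neighbouring hydroxyl lone pair already stabilizes its carbonyl. It thought that the nitrogen lone pair could help push H7 off C7. It also reasoned that the passage of H7 between two carbons joined through one saturated carbon would force a tight arrangement of four centres. The barrier it expected was the kind it associated with uncatalysed joint shifts of a hydride and a proton.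

Where should the top of the path lie? The forecaster argued that the product would sit above the reactant in energy, so the transition state should look like the product. H7 was expected to stand closer to C2 than to C7, and the forecaster pictured O5 as already largely protonated.

Now to the calculation, geometry before energy. The reacting atoms form a ring of six atoms, and the calculation gives C2-H7 at 1.36 Å and O5-H1 at 1.68 Å and C7-H7 at 1.79 Å and N1-H1 at 1.06 Å at the transition state. For your reference points, it gives C7-H7 at 1.11 Å at the reactant end of the path, and it gives C2-H7 at 1.10 Å at the product end of the path. The saddle point carries a single imaginary frequency of 1036i cm-1. Which atom does the moving? Of the stretching of the four forming and breaking bonds in the imaginary mode, C2-H7 makes up 55%, and of the stretching of the four forming and breaking bonds in the imaginary mode, C7-H7 makes up 38%.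

How far has each bond come? A word on definitions: charges are IAO charges and bond orders are Wiberg bond orders in the IAO basis. On the side of H7, C7-H7 has made 75% of its change in bond order at the transition state, and C2-H7 has made 60% of its change in bond order. On the side of H1, N1-H1 has made 17% of its change in bond order, and O5-H1 has made 14% of its change in bond order. The forecaster's picture of O5 as already largely protonated does not hold: H1 is still mostly on N1. As for the sequence, along the path N1-H1 lags behind C7-H7, and along the path C2-H7 changes before O5-H1. Over the whole set, the four forming and breaking bonds have made 41% of their change in bond order on average at the transition state. What does H7 carry while it crosses? The calculation gives H7 with a charge of 0.11 e at the reactant end of the path and H7 with a charge of -0.07 e at the transition state.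

Then the energy, and you need the convention: unless something else is named, an energy here is an electronic energy at B3LYP-D3(BJ)/def2-SVP in the gas phase, and a barrier is counted from the minimum at the reactant end of the path. The calculation gives a barrier of 70.0 kcal/mol in electronic energy above the minimum at the reactant end of the path at B3LYP-D3(BJ)/def2-SVP in the gas phase. It also gives a reaction energy of 16.5 kcal/mol in electronic energy between the minima at the two ends of the path at B3LYP-D3(BJ)/def2-SVP in the gas phase.

Now take the items one at a time. On the height of the barrier: the blind forecast of 56.0 kcal/mol for the barrier in electronic energy above the minimum at the reactant end of the path at B3LYP-D3(BJ)/def2-SVP in the gas phase came out 14.0 kcal/mol too low. On the place of the saddle point along the path: the blind forecast that the transition state would be late does not hold: this is a central transition state. On the forming bond to H7: the blind forecast of 1.32 Å for C2-H7 at the transition state came out 0.04 Å too short, which counts as a hit. On the breaking bond to H7: the forecast of 1.42 Å for C7-H7 came out 0.37 Å too short.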